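`[H]/N=[C:1]1/[N:3]=[CH:8]NC[N:2]1C`

The bonds at issue are N2-C8, which forms, and N2-C1, which breaks, in the reaction `[H]/N=[C:1]1/[N:3]=[CH:8]NC[N:2]1C>>C[N:2]1CN[CH:8]1[N:3]=[C:1]=N`. The steps of one class all share one pattern of changing bonds between the same elements; in this step a carbon-nitrogen bond forms, a carbon-nitrogen bond breaks, a carbon-nitrogen single bond becomes a double bond and a carbon-nitrogen double bond becomes a single bond; the members are steps that start from one molecule, taken from a public data set and computed anew. Of a structure only the changing bonds, and which of them have an atom in common, decide on membership; 10 non-hydrogen atoms is the largest member's size. The reactant is a six-membered ring of three nitrogen and three carbon atoms. C1 stands between N2 and N3 and carries an exocyclic imine nitrogen with one hydrogen, joined by a double bond. N2 bears a methyl group and is bonded on its other side to the ring methylene carbon. N3 is doubly bonded to C8, and C8 bears one hydrogen and a ring nitrogen that itself carries a hydrogen and links to the methylene carbon. In the step C8-N3 drops to a single bond and C1-N3 rises to a double bond. At the saddle point N2, C1, N3 and C8 form a ring of four atoms. The product has a new four-membered ring of N2, C8, the hydrogen-bearing nitrogen and the methylene carbon. C8 now bears N2, N3, that ring nitrogen and its hydrogen, and C1 bears two doubly bonded nitrogens, N3 and the imine nitrogen, in a carbodiimide chain on C8. Barriers from the minimum at the reactant end of the path, in electronic energy, in the gas phase, on geometries optimised at B3LYP-D3(BJ)/def2-SVP. At B3LYP/def2-SVP this step's barrier is 71.9 kcal/mol, at B3LYP-D3(BJ)/def2-SVP 71.8 kcal/mol: a move by -0.1 kcal/mol. Of its class 116 steps are computed alike: for them that move has a median of -0.7 kcal/mol, and eight of ten lie between -2.3 kcal/mol and 0.0 kcal/mol: this step lies inside that span. The class's median move, -0.7 kcal/mol, is smaller than the allowance, so it is the allowance that counts; for a next step computed alike expect the barrier at B3LYP-D3(BJ)/def2-SVP within 1.6 kcal/mol of its barrier at B3LYP/def2-SVP plus the class's median: eight of ten or more of the counted steps lay inside. With nothing added this step's barriers at B3LYP/def2-SVP and at B3LYP-D3(BJ)/def2-SVP lie 0.1 kcal/mol apart; once the median is added the distance is 0.6 kcal/mol (the sum: 71.2 kcal/mol): within the allowance; here the barrier at B3LYP/def2-SVP taken as it is lies nearer than the sum. This step belongs to the 116 steps counted.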